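Student: What changes, atom by atom, when this ring gives up carbon dioxide?

Tutor: Start with the reaction as drawn, `CC[n:3]1[n:1][c:8](-c2ccoc2)[o:2][c:7]1=O>>CC[N-:3][N+:1]#[C:8]c1ccoc1.O=[C:7]=[O:2]`, and look at what sits on the ring. An ethyl group stands on N3. A furan ring stands on C8, bonded through a carbon one atom removed from the furan oxygen. C7 carries a carbonyl oxygen outside the ring. The step drawn here, read from left to right, is a loss of carbon dioxide from a 1,3,4-oxadiazol-2(3H)-one to a nitrile imine.

The ring of the reactant has five atoms, in the order N3, N1, C8, O2, C7, and it carries no formal charge. Two of its bonds break: C8-O2 and N3-C7. One fragment is carbon dioxide, made of C7, O2 and the carbonyl oxygen, and in it C7-O2 rises to a double bond. C7 ends with two neighbours, both of them oxygen. The other fragment is an open chain that runs from N3 through N1 to C8. C8-N1, drawn double in the ring, rises to a triple bond. In this chain N1 bears a formal positive charge and N3 a formal negative charge, and C8 has two neighbours, N1 and the furan carbon.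

The geometries are those optimised in the gas phase, and a solvent model enters by single-point energies on them; as its zero a barrier has the reactant at its lowest located minimum; barriers are told in electronic energy, at B3LYP-D3(BJ)/def2-SVP. This step's barrier is 54.1 kcal/mol in the gas phase and 47.9 kcal/mol in a conductor-like polarizable continuum model of acetonitrile, and the shift is -6.2 kcal/mol. Among the steps counted for the class, 111 in all, a median shift of -4.0 kcal/mol is found, and a span of -5.4 kcal/mol to -2.7 kcal/mol for eight of ten; this step belongs to those counted and lies below that span. For a further step that belongs to this class, to get the barrier in the conductor-like model of acetonitrile, take 4.0 kcal/mol off the one in the gas phase; the margin on that is 1.4 kcal/mol (so far does the span reach from its median); the margin is on the shift alone, not on how true the continuum model is. For the step at hand, 54.1 kcal/mol less 4.0 kcal/mol gives 50.1 kcal/mol; the barrier computed in the conductor-like model of acetonitrile is 47.9 kcal/mol, and that leaves 2.2 kcal/mol, outside the margin; had nothing been taken off, 6.2 kcal/mol would lie between the two.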